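`CC(=O)c1ccc(-[n:9]2[n:3][c:6](C)[o:4][c:8]2=O)cc1>>CC(=O)c1ccc([N-:9][N+:3]#[C:6]C)cc1.O=[C:8]=[O:4]`

`C[c:6]1[n:3][n:9](-c2c(F)c(F)c(F)c(F)c2F)[c:8](=O)[o:4]1>>C[C:6]#[N+:3][N-:9]c1c(F)c(F)c(F)c(F)c1F.O=[C:8]=[O:4]`

Taken from left to right as drawn, the one reaction is a loss of carbon dioxide from a 1,3,4-oxadiazol-2(3H)-one to a nitrile imine and so is the other.

The single change between the two structures is the group on N9: a 4-acetylphenyl group in the 4-acetylphenyl member, a pentafluorophenyl group in the pentafluorophenyl member. The left-hand side of each reaction holds one molecule, built on a five-membered ring of two nitrogen atoms, two carbon atoms and one oxygen atom. Its ring atoms run N9, N3, C6, O4, C8 and back to N9, with a methyl group on C6 and a doubly bonded exocyclic oxygen on C8. The right-hand side of each reaction holds two molecules: carbon dioxide, made up of C8, O4 and the exocyclic oxygen, and an open-chain nitrile imine, in which C6, N3 and N9 form the chain. The same bond changes apply to both members. The ring bonds C6-O4 and N9-C8 break. C6-N3 rises to a triple bond, and C8-O4 rises to a double bond. N3 bears a formal positive charge on the right-hand side, and N9 a formal negative charge. The changed group stands directly on N9, an atom whose bonds change, on both sides of each reaction. On the right-hand side it belongs to the nitrile imine, at the chain end N9.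

The reaction energies compared come from the single level B3LYP-D3(BJ)/def2-SVP, for the gas phase; two reaction energies within 1.0 kcal/mol of each other are too close to call; otherwise the more negative one is named as the lower; the four numbers rest on the structures optimised at B3LYP-D3(BJ)/def2-SVP, on which the harmonic frequencies are computed at the same level; one definition serves both members: right-hand side less left-hand side, taken between the separate, relaxed molecules of the two sides; free energy is meant at 298.15 K, with each molecule as an ideal gas at 1 atm; two product molecules have more free motion than the one reactant had, and only the free energy counts that gain of entropy.

In electronic energy the reaction energy of the 4-acetylphenyl member is 43.5 kcal/mol and that of the pentafluorophenyl member 39.4 kcal/mol; the difference comes to 4.1 kcal/mol, and the lower value belongs to the pentafluorophenyl member.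

The reaction energies in free energy are 27.0 kcal/mol (the 4-acetylphenyl member) and 22.0 kcal/mol (the pentafluorophenyl member); the difference comes to 5.0 kcal/mol, and the lower value belongs to the pentafluorophenyl member.

The pentafluorophenyl member's reaction energy less the 4-acetylphenyl member's equals the energy of an exchange on paper, in which the pentafluorophenyl member's reaction runs forwards and the 4-acetylphenyl member's backwards.

The 4-acetylphenyl member's reaction energy shifts by -16.5 kcal/mol between electronic energy and free energy; the pentafluorophenyl member's shifts by -17.4 kcal/mol; that takes the difference from -4.1 kcal/mol to -5.0 kcal/mol: a change of 0.9 kcal/mol.

Within the class (86 counted pairs from 41 reactions), by size, reaction energies shift by 16.4 kcal/mol in the median and differences change by 0.3 kcal/mol; eight in ten differences change by no more than 0.7 kcal/mol; a lower member is named in electronic energy in 49 pairs; in free energy that member stays lower in 44, gives way in none, and the call is too close in 5; this pair was itself counted.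

Looking ahead to the next pair of this class, take the difference in free energy to be its value in electronic energy: within 0.7 kcal/mol of that value eight times out of ten; in 44 of the 49 ranked pairs the lower member stays the same; the 0.3 kcal/mol of a difference compares with 16.4 kcal/mol for a reaction energy on its own: at least double; the counts compare one setting with the other and give no verdict on the harmonic treatment.

This pair's own difference changes by 0.9 kcal/mol between the two settings, outside the rule's 0.7 kcal/mol; the ranking is the same both times: the pentafluorophenyl member lies lower in electronic energy and in free energy.

How often such an estimate holds was counted on some computed cases of the class; for further cases it may hold less often.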